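How high is the barrier in `C=C[N:8]=[N+:6]=[N-:3].COC(=O)C[C:9]#[C:4]C>>C=C[n:8]1[n:6][n:3][c:4](C)[c:9]1CC(=O)OC`, and what does its transition state look like?

On seeing these structures the forecaster reasoned that neither carbon of the triple bond should be strongly activated, since a saturated carbon would insulate the ester group from it. As drawn, from left to right, this step is a 1,3-dipolar cycloaddition of an azide to an alkyne. Partner A is `C=C[N:8]=[N+:6]=[N-:3]`, which bears N3, N6 and N8, and partner B is `C[C:4]#[C:9]CC(=O)OC`, which bears C4 and C9. Two bonds form, N3-C4 and N8-C9, and they close a five-membered ring. C4 carries the methyl group, C9 carries the methylene that bears the ester group, and N8 carries the vinyl group.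

Let us stay with the forecast a little longer. The alkyne would have to bend, and the azide would have to lose its linear arrangement. The forecaster reasoned that the barrier would come from those two demands. The forecaster mistook the terminal nitrogen N3 for the more nucleophilic end, which in an azide is the substituted nitrogen, and reasoned from this that N3-C4 should be a bit shorter than N8-C9 at the transition state. The forecaster thought the vinyl group on N8 and the larger substituent on C9 would hold N8-C9 back slightly. Both distances should stay long, still far from their final bond lengths. The forecaster concluded that the transition state should be early, since the new ring would form with a large release of energy.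

Now for the calculation, starting with the geometry. The path has a single stage. The transition state has a single imaginary frequency of 387i cm-1. The optimised structure has N3-C4 at 2.10 Å at the transition state. The forecast of 2.15 Å for N3-C4 was 0.05 Å too long, which counts as a hit. At the other end of the azide, the structure has N8-C9 at 2.26 Å. The forecast of 2.25 Å for N8-C9 was 0.01 Å too short, which counts as a hit. For scale, the closed ring has N3-C4 at 1.37 Å at the product end of the path and N8-C9 at 1.37 Å.

Lengths are one measure of progress, and bond orders are another. Bond orders are Wiberg bond orders in the IAO basis and charges are IAO charges, at B3LYP-D3(BJ)/def2-SVP. The forming bonds show an N3-C4 bond order of 0.32 at the transition state and an N8-C9 bond order of 0.25. Inside the two partners, the calculation has an N6-N3 bond order of 2.10 and a C9-C4 bond order of 2.45. Over the whole path, N3-C4 stands at 25% of its change in bond order, and N8-C9 stands at 20% of its change in bond order. The two forming bonds have made 23% of their change in bond order on average. The blind forecast that the transition state would be early holds: this is an early transition state.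

Charge moves between the partners as well: partner A has taken up 0.07 e of charge at the transition state, and partner B has given up 0.07 e of charge at the transition state. On the frontier orbitals, the gap from the HOMO of partner A to the LUMO of partner B at B3LYP-D3(BJ)/def2-SVP, 6.8 eV, is larger than the gap from the HOMO of partner B to the LUMO of partner A at B3LYP-D3(BJ)/def2-SVP, 5.8 eV.

That leaves the energy of reaching this structure. Unless something else is named, an energy here is an electronic energy at ωB97M-V/def2-TZVP on geometries from B3LYP-D3(BJ)/def2-SVP in the gas phase and a barrier is counted from the complex of the two partners. Over the whole step the calculation has a reaction energy that comes to -65.8 kcal/mol in electronic energy between the minima at the two ends of the path at ωB97M-V/def2-TZVP//B3LYP-D3(BJ)/def2-SVP in the gas phase. For the split into distortion and interaction, the 19.9 kcal/mol of electronic energy to distort partner A, the 10.7 kcal/mol of electronic energy to distort partner B and the electronic interaction energy of -18.0 kcal/mol between them add up to the barrier of 12.6 kcal/mol in electronic energy above the separated molecules at B3LYP-D3(BJ)/def2-SVP in the gas phase. The answer to your question, counted from the complex, is a 25.9 kcal/mol barrier in electronic energy above the complex of the two partners at ωB97M-V/def2-TZVP//B3LYP-D3(BJ)/def2-SVP in the gas phase. The blind forecast of 25.0 kcal/mol for the barrier in electronic energy above the complex of the two partners at ωB97M-V/def2-TZVP//B3LYP-D3(BJ)/def2-SVP in the gas phase was 0.9 kcal/mol too low, which counts as a hit.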